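The ring of atoms in which the bonds change can be traced through `Br[C:1]#[N+:6][O-:8].CC[C:5](C(F)F)=[O:7]>>CC[C@:5]1(C(F)F)[O:8][N:6]=[C:1](Br)[O:7]1`. The step drawn here, read from left to right, is a 1,3-dipolar cycloaddition of a nitrile oxide to a carbonyl group. One reactant, `[O-:8][N+:6]#[C:1]Br`, is a nitrile oxide with the chain C1, N6, O8: a triple bond joins carbon C1 to nitrogen N6, N6 carries a formal positive charge, and oxygen O8 carries a formal negative charge. Bromine sits on C1. The other reactant, `CC[C:5](=[O:7])C(F)F`, is a ketone in which carbon C5 is double-bonded to oxygen O7; an ethyl group and a difluoromethyl group sit on C5. The product, `CC[C@:5]1(C(F)F)[O:8][N:6]=[C:1](Br)[O:7]1`, is one neutral molecule with a five-membered ring, running C5, O8, N6, C1, O7 and back to C5. Two bonds are new on the product side: C1-O7 joins the nitrile carbon to the ketone oxygen, and O8-C5 joins the oxide oxygen to the ketone carbon. No sigma bond is lost. C1-N6 drops to a double bond, and O7-C5 drops to a single bond. Both formal charges are gone from the product as drawn. C5 is a stereocentre there, drawn in one configuration, whereas the ketone has no stereocentre. For both reaction energies the reactant side's energy is taken off the product side's: a difference between the separate, relaxed molecules of the two sides; a single level serves throughout, B3LYP-D3(BJ)/def2-SVP in the gas phase, for geometries and harmonic frequencies too; throughout this class two molecules become one; each species counts as an ideal gas at 1 atm, 298.15 K; what is called the entropy term is minus the temperature times the change of entropy: plus where entropy is lost, minus where it is gained. This step has an electronic reaction energy of -38.0 kcal/mol; in free energy it stands at -20.9 kcal/mol: a correction of +17.1 kcal/mol. The entropy term, taken alone, is +15.4 kcal/mol: joining two molecules into one turns translation and rotation into vibration; what is left of the correction, +1.7 kcal/mol, is zero-point energy and thermal enthalpy. Whatever the class, over 30,148 computed steps in which two molecules become one, the largest with 28 non-hydrogen atoms, the correction has a median of +18.1 kcal/mol, and four in five lie between +16.0 kcal/mol and +19.8 kcal/mol; without a class to go by, the rule by the count of molecules gives the estimate: the electronic reaction energy plus 18.1 kcal/mol, with a margin of 2.1 kcal/mol. That margin comes from the classes counted, most of them cycloadditions, and does not hold for every class: many steps that join two molecules add only about 15 kcal/mol. Taken by itself, this class has 75 counted steps with a median correction of +17.4 kcal/mol, and +16.2 kcal/mol to +18.4 kcal/mol holds four in five; the step told here stands inside that range. With the class known, add 17.4 kcal/mol to a further step's electronic reaction energy to get the one in free energy, with a margin of 1.2 kcal/mol, the greatest distance from the median inside that range; at least four in five of the counted steps lie within it; both margins are on the correction between the two kinds of energy, neither on the level's own error. This step by the count of molecules: -19.9 kcal/mol, against -20.9 kcal/mol from the calculation, a gap of 1.0 kcal/mol, inside the count's margin of 2.1 kcal/mol. With the class known, -38.0 kcal/mol plus 17.4 kcal/mol comes to -20.6 kcal/mol, which leaves 0.3 kcal/mol to the computed -20.9 kcal/mol, inside the class's margin of 1.2 kcal/mol; of the two the class's rule lands nearer. On the same geometries the more reliable ωB97M-V/def2-TZVP gives this step an electronic reaction energy of -46.1 kcal/mol.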